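Bonds to make and break in `N#C[C:1]1=[C:2](C#N)[C@@:3]2(c3ccccc3Cl)[CH:4]=[CH:9][C@@H:11]1[CH2:5][CH2:10]2>>N#C[c:1]1[c:2](C#N)[c:3](-c2ccccc2Cl)[cH:4][cH:9][cH:11]1.[CH2:5]=[CH2:10]`: C3-C10 and C11-C5 break, and no new bond appears between atoms that start out unbonded. The step drawn here, read from left to right, is a retro-Diels-Alder loss of an alkene from a bicyclooctadiene to an arene.

Reactant `N#C[C:1]1=[C:2](C#N)[C@@:3]2(c3ccccc3Cl)[CH:4]=[CH:9][C@@H:11]1[CH2:5][CH2:10]2` is one bicyclic molecule with C3 and C11 as its bridgeheads. Three bridges run between them: C2 and C1, drawn with a double bond between them; C4 and C9, likewise drawn with a double bond; and the saturated pair C10 and C5. C1 and C2 each carry a cyano group. C3 carries an ortho-chlorophenyl ring and has no hydrogen, while C11 has one hydrogen. C4 and C9 have one hydrogen each, and C5 and C10 are methylene carbons. C3 and C11 are drawn as stereocentres on the left, and the right side has no stereocentre.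

The product side is two separate molecules. In the arene `N#C[c:1]1[cH:11][cH:9][cH:4][c:3](-c2ccccc2Cl)[c:2]1C#N`, the ring atoms are C1, C2, C3, C4, C9 and C11, with C3 and C11 para to each other. C3-C2, C3-C4, C1-C11 and C11-C9 are drawn single on the left and are ring bonds of the arene on the right. C2-C1 and C9-C4 are drawn double on the left and are ring bonds of the arene as well. The second molecule is ethene, `[CH2:5]=[CH2:10]`, made of the two former methylene carbons, and here C5-C10 rises to a double bond.

The geometries come from B3LYP-D3(BJ)/def2-SVP and stay the same at both levels; by reaction energy is meant the difference between the separate, relaxed molecules of the two sides; the energies are electronic, in the gas phase. The reaction energy of this step is -9.2 kcal/mol at B3LYP/def2-SVP, 0.6 kcal/mol at B3LYP-D3(BJ)/def2-SVP; the shift is +9.8 kcal/mol; so the reaction energy changes sign with the level. Among the 149 steps counted for this class, the shift has its median at +8.0 kcal/mol; +7.2 kcal/mol to +9.4 kcal/mol holds eight of ten; among those counted, this step lies over that span. With a further step of this class in hand, add 8.0 kcal/mol to its reaction energy at B3LYP/def2-SVP to estimate the one at B3LYP-D3(BJ)/def2-SVP, with a margin of 1.4 kcal/mol, that span's farthest reach from its median; the margin is on the shift between the two levels alone, not on how accurate either level is. On this step: -9.2 kcal/mol plus 8.0 kcal/mol gives -1.2 kcal/mol; the value computed at B3LYP-D3(BJ)/def2-SVP is 0.6 kcal/mol, 1.8 kcal/mol away, outside the margin.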